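`CCC[C@@:3]1(C)[CH2:8][C:6](=O)[O:1]1`

Two bonds break in this reaction, C8-C6 and C3-O1, and no bond forms between atoms that were unbonded in the reactant; in the same step, the two other ring bonds, C8-C3 and O1-C6, each rise to a double bond. With its labels, the whole change reads `CCC[C@@:3]1(C)[CH2:8][C:6](=O)[O:1]1>>CCC[C:3](C)=[CH2:8].O=[C:6]=[O:1]`. The reactant `CCC[C@@]1(C)CC(=O)O1` is a cyclic ester built on a four-membered ring of three carbon atoms and one oxygen atom. In the labelled form `CCC[C@@:3]1(C)[CH2:8][C:6](=O)[O:1]1`, the ring runs from the oxygen O1 to the ring carbon C3, on to the methylene carbon C8, on to the carbonyl carbon C6, and back to O1.

The substituents all stand on one ring atom. C3 bears a methyl group and a propyl group, carries no hydrogen, and is a stereocentre as drawn. C8 bears two hydrogens and no other group. C6 bears no hydrogen, and its carbonyl oxygen lies outside the ring. No hydrogen moves in the reaction, and no atom of the methyl or propyl group belongs to a bond that changes.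

The ring ends up as two molecules. C3 and C8 go into the alkene `[CH2:8]=[C:3](C)CCC`, where C8 is the terminal methylene end and C3 is the inner alkene carbon. The methyl group and the propyl group both stay on C3, and the stereocentre of the reactant is gone, as the alkene has none. C6 goes into `O=[C:6]=[O:1]`, carbon dioxide, as its central carbon. The two oxygens of that molecule are O1 and the former carbonyl oxygen, so the whole ester unit of the ring leaves as this small molecule and all the substituents leave with the alkene.

A card of this reaction's class is counted over 30 reactions that we have computed ourselves, each with a path that joins its two ends; each is, as drawn, a loss of carbon dioxide from a beta-lactone ([2+2] cycloreversion to an alkene); all of them start from a 4,4-disubstituted beta-lactone, and vary in the group on the ring carbon of the beta-lactone that bears the ring oxygen and a methyl group. The level is ωB97M-V/def2-TZVP//B3LYP-D3(BJ)/def2-SVP in the gas phase, the energies are electronic, and a barrier counts from the minimum at the reactant end of the path. The card's median barrier is 38.9 kcal/mol, and eight of ten of its barriers lie between 36.6 kcal/mol and 41.0 kcal/mol. How far such an estimate carries, the members show: left out in turn and given the median of the others, they are missed by 1.5 kcal/mol on the mean; for 70% of them the estimate lies within two kcal/mol. This reaction's own estimate, made without it, is 38.9 kcal/mol. Calculated, the barrier is 38.0 kcal/mol. Among the card's barriers this one lies inside the span that holds eight of ten. At 0.9 kcal/mol too high, the estimate's miss is smaller than the card's mean error of 1.5 kcal/mol. At the saddle point, C8-C6: between 1.69 Å and 1.76 Å in eight of ten of the card's reactions, 1.73 Å by the card's estimate, 1.76 Å in the calculation; C3-O1: between 2.18 Å and 2.29 Å in eight of ten of the card's reactions, 2.23 Å by the card's estimate, 2.20 Å in the calculation. As judged by how far its bonds have changed, the saddle point is central.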